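Question: which bonds change between the labelled atoms in the step `C/[N:9]=[C:6](\c1ccc(Br)cc1)[N:1]=[N+:4]=[N-:8]>>C[n:9]1[c:6](-c2ccc(Br)cc2)[n:1][n:4][n:8]1`, and how high is its barrier?

The reacting chain carries two groups: N9 bears a methyl group, and C6 bears a phenyl ring with a bromine atom para to C6. The step drawn here, read from left to right, is an azide-tetrazole ring closure. The reactant `C/[N:9]=[C:6](/[N:1]=[N+:4]=[N-:8])c1ccc(Br)cc1` holds an open chain of five reacting atoms, in the order N9, C6, N1, N4 and N8. N9 is joined to C6 by a double bond, and C6 is joined to N1 by a single bond. N1, N4 and N8 make up the azide group, written with two double bonds, a formal positive charge on N4 and a formal negative charge on N8. N8 is the terminal atom of that group and bears no substituent. N9 and N8 stand at the two ends of the chain, and as drawn they are not bonded to each other. None of the five reacting atoms bears a hydrogen. The methyl group and the bromine-bearing ring keep all their own bonds through the step. One new bond forms: N9-N8, which joins the two ends of the chain. With the ring of the product written in localised bonds, C6-N1 gains double-bond character, and N9-C6 and N1-N4 each drop to a single bond. N4 and N8 remain bonded to each other. The product `Cn1nnnc1-c1ccc(Br)cc1` has a new five-membered ring of one carbon and four nitrogen atoms, and it carries no formal charges.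

Gas phase, electronic energies, barriers from the reactant at its lowest located minimum; the geometries come from B3LYP-D3(BJ)/def2-SVP. The barrier of this step: 13.6 kcal/mol at B3LYP/def2-SVP; 13.0 kcal/mol at B3LYP-D3(BJ)/def2-SVP; the move, -0.6 kcal/mol. Eight of ten of the 355 steps of its class computed alike show a move between -1.0 kcal/mol and -0.5 kcal/mol, with a median of -0.6 kcal/mol: this step lies inside that span. In eight of ten or more of these steps the class's median, added to the barrier at B3LYP/def2-SVP, gave the barrier at B3LYP-D3(BJ)/def2-SVP to within 0.4 kcal/mol: on a next step of the class computed alike allow for that much. Held against this step: the sum, 13.0 kcal/mol, lies 0.0 kcal/mol from the barrier at B3LYP-D3(BJ)/def2-SVP, 13.0 kcal/mol: inside the allowance.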